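The same skeleton stands on both sides of this step: the indole with its pair of fluorines, the triazole ring, and the benzyl arm ending in a trifluoromethyl group all keep every bond.

`c1c(C(F)(F)F)ccc(c1)Cn1n[c:2]([n:1]c1)[C:5](=[O:8])[NH:3][c:4]1[cH:7][nH]c2c1cc(F)c(c2)F`

The moving part is C5-N3: C5 carries O8 and the triazole ring through C2, and N3 carries H3 and the indole through C4. The motion is a rotation around the bond from carbon to nitrogen in an N-aryl amide. The side of O8 is held by C4 in the first minimum and by H3 in the second minimum. Geometries and energies are those of OrbMol v2, which is a neural network potential.

The forecast came first, and it saw the drawing, the kind of step and a note on the starting form, and no number. The forecaster read the start as the ordinary trans-type secondary amide and pictured the motion carrying it through a twisted saddle to the less favoured cis-type form. It judged the start doubly helped, with H3 leaning toward the neighbouring triazole nitrogen while that ring lay flat against the carbonyl, and with the hydrogen on C7 touching O8 weakly. The end form lost both contacts and pushed the indole toward the triazole, so it reasoned that one ring had to twist, some conjugation went, and the end sat above the start by somewhat more than in a simple anilide. For the barrier it weighed the electron-rich indole, which competed only a little for the nitrogen lone pair and cheapened the rotation, against the electron-poor triazole acyl group, which pulled harder on that lone pair and made the rotation dearer. It added the loss of the hydrogen contact and of planar conjugation at the saddle, and it noted that the gas phase offered no polar surroundings to favour the ground state. At the saddle it pictured the lone pair uncoupled from the carbonyl and N3 pyramidalising, with C5-N3 stretching.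

Now the calculation. Barriers start from the first minimum, as gas-phase electronic energy. The path makes a climb of 22.0 kcal/mol to the saddle point. The path started from one initial conformer. The second minimum sits 7.0 kcal/mol above the first, and from there the molecule faces a barrier of 15.0 kcal/mol for the way back. The guess for the barrier, 17.0 kcal/mol, lay 5.0 kcal/mol too low. On end minus start the forecaster said 6.0 kcal/mol, which is 1.0 kcal/mol too low. OrbMol v2 mimics ωB97M-V in def2-TZVPD.

Turning to the shape, C5-N3 runs from 1.35 Å through 1.44 Å in the transition structure to 1.37 Å. For the axis at the saddle point the guess, 1.44 Å, equals what was computed. In the first minimum the dihedral angle O8-C5-N3-H3 is about 180°, at the transition state 69°, in the second minimum about 0°. At the saddle point the torsion angle O8-C5-N3-C4 comes to -58°; it is about 0° in the first minimum and about -165° in the second minimum. At the transition state both groups on N3 lean toward O8, one on each face of the carbonyl plane. The sum of the three bond angles at N3 goes from 360° in the first minimum to about 335° at the transition state and to 359° in the second minimum. C5-O8 comes to 1.20 Å at the transition state, against 1.21 Å in the first minimum and 1.21 Å in the second minimum. In the first minimum H3···N1 is 2.2 Å, at the saddle point 3.5 Å, in the second minimum 4.0 Å. The group joined through N3-C4 turns as well: the tilt about N3-C4, counted from flat, moves from about 0° through about 80° in the transition state to about 75°. A turn about C5-C2 comes with the motion: the tilt about C5-C2, counted from flat, reads about 10° at the transition state, against about 0° in the first minimum and about 45° in the second minimum. Only one of the two paths over the top was calculated.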